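`CC(C)(C)/[CH:6]=[CH:9]/[CH2:8][O:4][C:3](C(Cl)(Cl)Cl)=[NH:5]`

The bond to be made is N5-C6 and the bond to be broken is O4-C8, in the reaction `CC(C)(C)/[CH:6]=[CH:9]/[CH2:8][O:4][C:3](C(Cl)(Cl)Cl)=[NH:5]>>CC(C)(C)[C@H:6]([CH:9]=[CH2:8])[NH:5][C:3](C(Cl)(Cl)Cl)=[O:4]`. The step drawn here, read from left to right, is a [3,3]-sigmatropic rearrangement of an allylic imidate to an amide (the Overman type). The molecule on the left is an imidate ester of an allylic alcohol. Its oxygen O4 links C3 to the methylene carbon C8, and C3 carries a trichloromethyl group and a double bond to N5, which bears one hydrogen. From C8 the chain continues to C9, and C9 is joined to C6 by a double bond drawn trans. C6 bears one hydrogen and a tert-butyl group. The molecule on the right is an amide of trichloroacetic acid with N5 as its nitrogen. C3-O4 rises to a double bond, the carbonyl of that amide, and N5-C3 drops to a single bond. C8-C9 rises to a double bond and C9-C6 drops to a single bond. The vinyl group that results, with C8 as its methylene end, is attached to C6. On the product side C6 is a stereocentre, drawn with one configuration. Only the level of the energy changes: the geometries are those of B3LYP-D3(BJ)/def2-SVP; electronic energies in the gas phase are used throughout; reaction energies are differences between the reactant and the product, each at its lowest located minimum. At B3LYP-D3(BJ)/def2-SVP this step's reaction energy is -19.1 kcal/mol; at B3LYP-D3(BJ)/def2-TZVP it is -17.6 kcal/mol; that is a shift of +1.5 kcal/mol. For this class (279 counted steps), the shift has a median of +1.6 kcal/mol, eight of ten from +0.6 kcal/mol to +2.5 kcal/mol; this step is among those counted and lies inside that span. For a further step in this class, add 1.6 kcal/mol to the value at B3LYP-D3(BJ)/def2-SVP, and the result estimates its reaction energy at B3LYP-D3(BJ)/def2-TZVP, usually to within 1.0 kcal/mol, as far as that span reaches from the median; the margin tells how well the one level can stand in for the other in this class, not how accurate either is. Applied to this step, the rule turns -19.1 kcal/mol into -17.5 kcal/mol (plus 1.6 kcal/mol); at B3LYP-D3(BJ)/def2-TZVP the calculation gives -17.6 kcal/mol; the difference, 0.1 kcal/mol, is inside the margin.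

How often such an estimate holds was counted on some computed cases of the class; for further cases it may hold less often.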